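What number should I quote for the barrier of this ring closure?

Let us begin with the drawing, because everything else hangs on it: `N#Cc1ccc(-c2cc[c:4]([N:2]=[N+:9]=[N-:8])[n:3]c2)cc1>>N#Cc1ccc(-c2cc[c:4]3[n:2][n:9][n:8][n:3]3c2)cc1`. The azide group sits on C4, and C4 stands right next to the ring nitrogen N3. The azide chain runs N2, N9, N8. A cyanophenyl group sits on the ring carbon para to C4. In the product N8 is bonded to N3, so N3-N8 is the bond that forms. The product has a five-membered ring fused to the six-membered ring. The step drawn here, read from left to right, is an azide-tetrazole ring closure.

From these structures alone, what might one anticipate? The forecaster pictured the lone pair of N3 attacking N8. It reasoned that the barrier would come mainly from bending the azide group into the ring and from the pyridine ring giving up part of its character. It argued that a new sigma bond and a new ring would be set against the lone pair that N3 commits. The forecaster expected the cyano group to draw electron density from the pyridine ring and to destabilise the closed form. It thought that the gas phase would give the polar closed form no help. It concluded that the closure would end downhill, with the energy pushed toward zero.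

Now let us fix our terms: the level is ωB97M-V/def2-TZVP//B3LYP-D3(BJ)/def2-SVP in the gas phase and the energies are given in electronic energy, unless something else is named; a barrier is counted from the reactant at its lowest located minimum. On that footing, the calculation gives a barrier of 20.5 kcal/mol in electronic energy above the reactant at its lowest located minimum at ωB97M-V/def2-TZVP//B3LYP-D3(BJ)/def2-SVP in the gas phase. The blind forecast of 22.0 kcal/mol for the barrier in electronic energy above the reactant at its lowest located minimum at ωB97M-V/def2-TZVP//B3LYP-D3(BJ)/def2-SVP in the gas phase lies 1.5 kcal/mol over the calculated value and counts as a hit.

So there is your first number, but keep asking where the count starts. One molecule reacts here, and its path begins at a minimum of its own. The count from that starting point gives a barrier of 20.5 kcal/mol in electronic energy above the minimum at the reactant end of the path at ωB97M-V/def2-TZVP//B3LYP-D3(BJ)/def2-SVP in the gas phase.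

Next, hold the geometries still and change the level of theory. With the saddle point and the minima on both sides kept as optimised at B3LYP-D3(BJ)/def2-SVP, the barrier in electronic energy above the reactant at its lowest located minimum in the gas phase comes to 21.0 kcal/mol at B3LYP-D3(BJ)/def2-SVP, 18.2 kcal/mol at B3LYP-D3(BJ)/6-31G(d), 20.4 kcal/mol at PBE0-D3(BJ)/def2-TZVP, 22.2 kcal/mol at ωB97X-D/def2-TZVP and 20.5 kcal/mol at ωB97M-V/def2-TZVP. Each of these can also be read as a shift. Set against B3LYP-D3(BJ)/def2-SVP, B3LYP-D3(BJ)/6-31G(d)//B3LYP-D3(BJ)/def2-SVP lowers the barrier, counted from the reactant at its lowest located minimum, by 2.8 kcal/mol, both in electronic energy in the gas phase. In the same comparison, set against B3LYP-D3(BJ)/def2-SVP, ωB97X-D/def2-TZVP//B3LYP-D3(BJ)/def2-SVP raises the barrier, counted from the reactant at its lowest located minimum, by 1.2 kcal/mol, both in electronic energy in the gas phase. The third shift concerns the remaining functional: set against B3LYP-D3(BJ)/def2-SVP, PBE0-D3(BJ)/def2-TZVP//B3LYP-D3(BJ)/def2-SVP moves the barrier, counted from the reactant at its lowest located minimum, by 0.7 kcal/mol, which counts as about the same, both in electronic energy in the gas phase.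

Solvent comes last, with two continuum models for each of two solvents. Going from the gas phase to a conductor-like polarizable continuum model of acetonitrile at B3LYP-D3(BJ)/def2-SVP, in electronic energy, lowers the barrier, counted from the reactant at its lowest located minimum, by 1.6 kcal/mol. With its second model, going from the gas phase to the SMD (solvation model based on density) continuum model of acetonitrile at B3LYP-D3(BJ)/def2-SVP, in electronic energy, lowers the barrier, counted from the reactant at its lowest located minimum, by 2.5 kcal/mol. Going from the gas phase to a conductor-like polarizable continuum model of toluene at B3LYP-D3(BJ)/def2-SVP, in electronic energy, moves the barrier, counted from the reactant at its lowest located minimum, by 0.8 kcal/mol, which counts as about the same. Its second model completes the set: going from the gas phase to the SMD (solvation model based on density) continuum model of toluene at B3LYP-D3(BJ)/def2-SVP, in electronic energy, lowers the barrier, counted from the reactant at its lowest located minimum, by 1.5 kcal/mol.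

Where does the step lead? The closure has a -3.4 kcal/mol reaction energy in electronic energy between the minima at the two ends of the path at ωB97M-V/def2-TZVP//B3LYP-D3(BJ)/def2-SVP in the gas phase. The two sides also show a -3.4 kcal/mol reaction energy in electronic energy between the separate, relaxed molecules of the two sides at ωB97M-V/def2-TZVP//B3LYP-D3(BJ)/def2-SVP in the gas phase. The path carries a 2.6 kcal/mol reaction energy in electronic energy between the minima at the two ends of the path at B3LYP-D3(BJ)/def2-SVP in the gas phase. The blind forecast of -2.0 kcal/mol for the reaction energy in electronic energy between the separate, relaxed molecules of the two sides at ωB97M-V/def2-TZVP//B3LYP-D3(BJ)/def2-SVP in the gas phase lies 1.4 kcal/mol over the calculated value and counts as a hit.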